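Question: in the reaction `CC(=O)c1cc[n:8]cc1.[CH2:6]1[O:5][O:1]1>>CC(=O)c1cc[n+:8]([O-:5])cc1.[CH2:6]=[O:1]`, which bonds change, in what sequence, and how high is the barrier?

Answer: in the pyridine `CC(=O)c1cc[n:8]cc1`, N8 is the ring nitrogen, flanked by two unsubstituted ring carbons and carrying no substituent of its own. The acetyl group stands on the ring carbon across the ring from N8. The other partner, `[CH2:6]1[O:5][O:1]1`, is a dioxirane, a ring of three atoms. In that ring O5 is bonded to O1 and to C6, and O1 is bonded to C6 as well. C6 is a methylene carbon, with only hydrogen on it besides the two oxygens.

Reading across the arrow, O5 ends up on N8 in `CC(=O)c1cc[n+:8]([O-:5])cc1`, with a positive formal charge on N8 and a negative one on O5. O1 stays on C6 in `[CH2:6]=[O:1]`, which is formaldehyde. So N8-O5 forms, while O5-O1 and O5-C6 break. O1-C6 rises to a double bond in the same step. As drawn, from left to right, this step is an oxidation of a pyridine at nitrogen to its N-oxide by a dioxirane.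

What the drawing leaves open is the way between these structures. Here the level is B3LYP-D3(BJ)/def2-SVP in the gas phase, energies are told in electronic energy and a barrier is measured from the complex of the two partners, save where something else is named. Bond orders are Wiberg bond orders in the IAO basis. The path has a single stage.

Where does the transition state lie? In the computed path, the transition state is reached at 44% of the stretch of the path in which the bonds change. How high is it? The calculation gives a 17.7 kcal/mol barrier above the complex of the two partners, in electronic energy at B3LYP-D3(BJ)/def2-SVP in the gas phase. Beside it stands a 26.4 kcal/mol barrier above the complex of the two partners, in electronic energy at ωB97M-V/def2-TZVP//B3LYP-D3(BJ)/def2-SVP in the gas phase.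

How far have the bond changes come at the transition state? Judged by how far the bond changes have come at the transition state, 37% on average (under 40% early, over 60% late), the transition state is early; the per cent of the stretch says where it lies on the way, which is another measure. Which of the three bonds at O5 has come furthest there? At the transition state, O5-O1 is further along than N8-O5, and at the transition state, N8-O5 is further along than O5-C6.

Do the bonds change together or one after the other? Along the path O5-O1 changes before O5-C6. For the two bonds that break, the calculation finds that O5-O1 reaches half of its change at 40% of the stretch of the path in which the bonds change, and that O5-C6 reaches half of its change at 68% of that stretch.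

Now look at the three bonds around O5 once the path has passed the transition state. In the calculation, 51% of the way along the stretch of the path in which the bonds change, the electronic energy at B3LYP-D3(BJ)/def2-SVP in the gas phase lies 16.8 kcal/mol above the complex of the two partners; N8-O5 measures 1.69 Å (bond order 0.63), O5-O1 measures 2.01 Å (0.34), O5-C6 measures 1.50 Å (0.76).

Then O5-C6 and N8-O5 are the bonds to read at the close of the stretch. There the computed path has this: 100% of the way along that stretch, the energy lies at -25.7 kcal/mol; N8-O5 measures 1.26 Å (bond order 1.26), O5-O1 measures 2.50 Å (0.05), O5-C6 measures 2.03 Å (0.16).

The path goes on beyond the point at 100% of that stretch: the energy there is still 13.3 kcal/mol above the minimum at the product end of the path. The calculation yields a -39.0 kcal/mol reaction energy between the minima at the two ends of the path, in electronic energy at B3LYP-D3(BJ)/def2-SVP in the gas phase. On the same geometries the more reliable ωB97M-V/def2-TZVP gives this step a reaction energy of -31.6 kcal/mol.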